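The cyclobutyl member is `C1CC([C:1]#[N+:2][S-:5])C1.CC(C)(C)[C:3]#[CH:4]>>CC(C)(C)[c:3]1[c:1](C2CCC2)[n:2][s:5][cH:4]1`, and the methyl member is `C[C:1]#[N+:2][S-:5].CC(C)(C)[C:3]#[CH:4]>>CC(C)(C)[c:3]1[c:1](C)[n:2][s:5][cH:4]1`. Taken from left to right as drawn, the one reaction is a 1,3-dipolar cycloaddition of a nitrile sulfide to an alkyne and so is the other.

Both members have the same alkyne on the left-hand side: a terminal triple bond between C3 and C4, with a tert-butyl group on C3 and a hydrogen on C4. The second molecule on that side is, in each member, a nitrile sulfide, the chain of C1, N2 and S5, drawn with a triple bond between C1 and N2, a formal positive charge on N2 and a formal negative charge on S5. The right-hand side of each member is one neutral molecule with a five-membered ring, made up of C1, N2, S5, C4 and C3 in that sequence. Two bonds are new there: C1-C3 forms, and S5-C4 forms. Both triple bonds are gone: C1-N2 and C3-C4 are each a ring bond, and the formal charges on N2 and S5 are absent. The members differ in the group on C1 alone: the cyclobutyl member carries a four-membered ring bound through one of its carbons, the methyl member a methyl group. On each side this group sits directly on an atom whose bonds change: on the left-hand side on C1 of the C1-N2 triple bond, on the right-hand side on C1 at the end of the new C1-C3 bond.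

Only the level changes; the reaction energies stay electronic and in the gas phase; the four numbers rest on the structures optimised at B3LYP-D3(BJ)/def2-SVP; reaction energies are ranked with their signs, the more negative being the lower, and not ranked at 1.0 kcal/mol or less apart; either member's reaction energy is a difference between the separate, relaxed molecules of the two sides: right-hand side less left-hand side. The cyclobutyl member has a reaction energy of -66.4 kcal/mol at B3LYP/def2-SVP, the methyl member one of -67.5 kcal/mol; the methyl member's reaction energy is the lower of the two, by 1.1 kcal/mol. For the reaction energy at B3LYP-D3(BJ)/def2-SVP the calculation returns -77.1 kcal/mol for the cyclobutyl member and -76.7 kcal/mol for the methyl member; the two differ by 0.4 kcal/mol: too close to call. The difference, the methyl member's reaction energy less the cyclobutyl member's, is itself a reaction energy: that of a formal exchange, the methyl member's reaction run forwards and the cyclobutyl member's run backwards. From B3LYP/def2-SVP to B3LYP-D3(BJ)/def2-SVP, -10.7 kcal/mol is the shift of the cyclobutyl member's reaction energy and -9.2 kcal/mol that of the methyl member's: the difference goes from -1.1 kcal/mol to +0.4 kcal/mol, a change of 1.5 kcal/mol. From 281 reactions of this class 363 pairs were formed and counted: the median sizes are 8.2 kcal/mol for the shift of a reaction energy and 0.3 kcal/mol for the change of a difference; in eight pairs out of ten the change stays at 0.9 kcal/mol or less; for the 216 pairs that can be ranked at B3LYP/def2-SVP, the ranking at B3LYP-D3(BJ)/def2-SVP is the same in 176, reversed in none and too close to call in 40; that count includes this pair. If the pair is a new one of this class, the difference at B3LYP/def2-SVP serves as the estimate at B3LYP-D3(BJ)/def2-SVP, to within 0.9 kcal/mol eight times out of ten; in 176 of the 216 ranked pairs the lower member stays the same; one reaction energy alone shifts by 8.2 kcal/mol in the median, at least double the 0.3 kcal/mol of a difference; what is measured is the change of level, not the error of either level. This pair: a change of 1.5 kcal/mol in the difference, outside the 0.9 kcal/mol that covers eight pairs in ten; the methyl member lies lower at B3LYP/def2-SVP, while at B3LYP-D3(BJ)/def2-SVP no lower member can be named.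

How often such an estimate holds was counted on some computed cases of the class; for further cases it may hold less often.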